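`CCO[C:7]1=[C:2](C)[CH2:6][S:3](=O)(=O)[CH2:5]1`

Two bonds have to break, C6-S3 and C5-S3. C6-C2 rises to a double bond, C7-C5 rises to a double bond, and C2-C7 drops to a single bond. The starting structure is `CCO[C:7]1=[C:2](C)[CH2:6][S:3](=O)(=O)[CH2:5]1`, a five-membered ring in which S3 carries two oxygens, C7 the ethoxy group and C2 the methyl group. The ring opens into the chain `C=C(C)C(=C)OCC`, and S3 leaves with its oxygens as `O=S=O`.

Before any number is trusted, one has to know where it comes from. The saddle point and the minima on both sides were optimised at B3LYP-D3(BJ)/def2-SVP; each other level named below is a single point on those geometries. Some questions stay open. How high is the barrier at that level? What part does the dispersion term play in it? How far does the barrier differ when the functional or the basis set is exchanged, with the geometries left alone? And does the reaction energy keep one sign throughout?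

What follows is electronic energy at B3LYP-D3(BJ)/def2-SVP in the gas phase wherever nothing else is named, with each barrier counted from the reactant at its lowest located minimum. Start with the height: the step has a barrier of 17.7 kcal/mol in electronic energy above the reactant at its lowest located minimum at B3LYP-D3(BJ)/def2-SVP in the gas phase. What does the overall change cost? The calculation finds a reaction energy in electronic energy between the separate, relaxed molecules of the two sides at B3LYP-D3(BJ)/def2-SVP in the gas phase that comes to 6.6 kcal/mol.

Is any of that barrier owed to the dispersion term? At B3LYP-D3(BJ)/def2-SVP, in electronic energy, the D3(BJ) dispersion term moves the barrier, counted from the reactant at its lowest located minimum, by 0.1 kcal/mol, which counts as about the same. The single point that leaves this term out shows a barrier of 17.7 kcal/mol in electronic energy above the reactant at its lowest located minimum at B3LYP/def2-SVP//B3LYP-D3(BJ)/def2-SVP in the gas phase. For the two sides, the same single point has a reaction energy in electronic energy between the separate, relaxed molecules of the two sides at B3LYP/def2-SVP//B3LYP-D3(BJ)/def2-SVP in the gas phase that comes to -1.5 kcal/mol.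

Keeping the basis set, a sceptic next exchanges the functional and asks what remains of the height. The step now has a barrier of 24.3 kcal/mol in electronic energy above the reactant at its lowest located minimum at PBE0-D3(BJ)/def2-SVP//B3LYP-D3(BJ)/def2-SVP in the gas phase. Its counterpart for the two sides is a reaction energy in electronic energy between the separate, relaxed molecules of the two sides at PBE0-D3(BJ)/def2-SVP//B3LYP-D3(BJ)/def2-SVP in the gas phase that comes to 18.2 kcal/mol. What is the size of that shift? Going from B3LYP-D3(BJ)/def2-SVP to PBE0-D3(BJ)/def2-SVP//B3LYP-D3(BJ)/def2-SVP, in electronic energy in the gas phase, raises the barrier, counted from the reactant at its lowest located minimum, by 6.6 kcal/mol.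

Is the basis set a separate matter? The same functional on the other basis set has to be looked at. The step there has a barrier of 29.5 kcal/mol in electronic energy above the reactant at its lowest located minimum at PBE0-D3(BJ)/def2-TZVP//B3LYP-D3(BJ)/def2-SVP in the gas phase. Beside it stands a reaction energy in electronic energy between the separate, relaxed molecules of the two sides at PBE0-D3(BJ)/def2-TZVP//B3LYP-D3(BJ)/def2-SVP in the gas phase that comes to 23.3 kcal/mol. And against the level of the geometries? Going from B3LYP-D3(BJ)/def2-SVP to PBE0-D3(BJ)/def2-TZVP//B3LYP-D3(BJ)/def2-SVP, in electronic energy in the gas phase, raises the barrier, counted from the reactant at its lowest located minimum, by 11.8 kcal/mol.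

Two other functionals remain on that basis set, and a careful reader skips neither. One of them brings a barrier of 31.6 kcal/mol in electronic energy above the reactant at its lowest located minimum at ωB97M-V/def2-TZVP//B3LYP-D3(BJ)/def2-SVP in the gas phase. With it comes a reaction energy in electronic energy between the separate, relaxed molecules of the two sides at ωB97M-V/def2-TZVP//B3LYP-D3(BJ)/def2-SVP in the gas phase that comes to 15.1 kcal/mol. How large is the shift here? Going from B3LYP-D3(BJ)/def2-SVP to ωB97M-V/def2-TZVP//B3LYP-D3(BJ)/def2-SVP, in electronic energy in the gas phase, raises the barrier, counted from the reactant at its lowest located minimum, by 13.8 kcal/mol.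

What of the second? The calculation has a barrier of 31.4 kcal/mol in electronic energy above the reactant at its lowest located minimum at ωB97X-D/def2-TZVP//B3LYP-D3(BJ)/def2-SVP in the gas phase. For the two sides there is a reaction energy in electronic energy between the separate, relaxed molecules of the two sides at ωB97X-D/def2-TZVP//B3LYP-D3(BJ)/def2-SVP in the gas phase that comes to 15.6 kcal/mol. One shift is left to ask about: going from B3LYP-D3(BJ)/def2-SVP to ωB97X-D/def2-TZVP//B3LYP-D3(BJ)/def2-SVP, in electronic energy in the gas phase, raises the barrier, counted from the reactant at its lowest located minimum, by 13.6 kcal/mol.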